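Which groups sit on the reacting atoms of `[CH:1]#[N+:8][S-:7].C[C:6](c1ncco1)=[O:3]>>C[C@:6]1(c2ncco2)[S:7][N:8]=[CH:1][O:3]1`?

As drawn, from left to right, this step is a 1,3-dipolar cycloaddition of a nitrile sulfide to a carbonyl group.

The nitrile sulfide is a chain of three heavy atoms. C1 carries one hydrogen and a triple bond to N8, which bears the formal positive charge; N8 is joined to S7, which bears the formal negative charge. The other molecule is a ketone, with O3 as its carbonyl oxygen. Its carbonyl carbon, C6, carries a methyl group and an oxazole ring. That ring has five atoms and is attached through the carbon between its nitrogen and its oxygen.

Which bonds change? C1-O3 forms, joining the carbon of the nitrile sulfide to the carbonyl oxygen. S7-C6 forms, joining the sulfur to the carbonyl carbon. O3-C6 drops to a single bond. C1-N8, triple in the nitrile sulfide, is a double bond in the product.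

What does the product hold? Its new ring has five atoms, in the sequence C6, S7, N8, C1, O3, and it carries no formal charges. C6 bears four different groups, methyl, oxazole, S7 and O3, and is drawn as a single stereocentre.

The zero of every barrier is the separated molecules; the structures are the gas-phase ones throughout, and a solvent model is laid on them in single-point calculations; all barriers rest on electronic energies from B3LYP-D3(BJ)/def2-SVP.

This step has a barrier of 3.0 kcal/mol in the gas phase and one of 5.2 kcal/mol in a conductor-like polarizable continuum model of toluene: a change of +2.2 kcal/mol.

Looking at all 52 counted steps of this class, the median shift of the barrier is +1.9 kcal/mol; eight of ten lie between +1.2 kcal/mol and +2.7 kcal/mol; this step is one of the counted; it lies within that span.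

If a further step of this class is in question, the class's rule gives that step's barrier in the conductor-like model of toluene as the one in the gas phase plus 1.9 kcal/mol, plus or minus 0.8 kcal/mol (so far does the span reach from its median); that margin is on the change of medium alone.

Worked through for this step, 3.0 kcal/mol plus 1.9 kcal/mol equals 4.9 kcal/mol; the calculation in the conductor-like model of toluene gives 5.2 kcal/mol; the gap, 0.3 kcal/mol, lies inside the margin; with nothing added the gap would be 2.2 kcal/mol.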